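Which bonds have to be made and which broken, and between which atoms, in `C/[N+:1]([CH2-:9])=[CH:8]/C#N.C1CC1[C:4]#[CH:6]>>C[N:1]1[CH2:9][C:4](C2CC2)=[CH:6][C@@H:8]1C#N`?

The step drawn here, read from left to right, is a 1,3-dipolar cycloaddition of an azomethine ylide to an alkyne.

Two bonds form: C8-C6 and C9-C4. No bond is drawn as breaking outright. In the ylide, N1 carries a formal positive charge and a methyl group. C9 is a methylene carbon bonded to N1, with a formal negative charge. C8 carries one hydrogen and the cyano group, and it is double-bonded to N1. In the alkyne, C4 carries the cyclopropyl group, C6 carries one hydrogen, and a triple bond joins the two. In the product, C6-C4 is drawn as a double bond. The double bond from N1 to C8 is drawn as a single bond there, and N1 and C9 carry no formal charge. The two new bonds close a five-membered ring of N1, C9, C4, C6 and C8. C8 is now a stereocentre, drawn with one defined configuration.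

A barrier is counted from the separated molecules; no structure was relaxed in a solvent model: each such model acts on the gas-phase geometries as they are; all barriers rest on electronic energies from B3LYP-D3(BJ)/def2-SVP. This step's barrier stands at 2.7 kcal/mol in the gas phase and at 5.7 kcal/mol in a conductor-like polarizable continuum model of acetonitrile, a shift of +3.0 kcal/mol with the change of medium. Taking the 142 counted steps of the class together, the same change of medium shifts the barrier by +2.6 kcal/mol in the median, and by +1.8 kcal/mol to +3.2 kcal/mol in eight of ten; this step, itself counted, lies within that span. If a further step of this class is in question, the barrier in the gas phase plus 2.6 kcal/mol serves as the estimate of the one in the conductor-like model of acetonitrile; the margin on that is 0.8 kcal/mol (so far does the span reach from its median); the margin tells how well the one medium's barrier can stand in for the other's, nothing on the continuum model's accuracy. Taking this step as the case, 2.7 kcal/mol plus 2.6 kcal/mol is 5.3 kcal/mol, while the conductor-like model of acetonitrile gives 5.7 kcal/mol, and that leaves 0.4 kcal/mol, inside the margin; without the 2.6 kcal/mol of the rule the gap is 3.0 kcal/mol.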